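`C[C:5]([CH:1]=[CH2:2])=[CH2:6].C1CC1[CH:7]=[O:9]>>C[C:5]1=[CH:1][CH2:2][C@H:7](C2CC2)[O:9][CH2:6]1`

`FC(F)(F)[C:5]([CH:1]=[CH2:2])=[CH2:6].C1CC1[CH:7]=[O:9]>>FC(F)(F)[C:5]1=[CH:1][CH2:2][C@H:7](C2CC2)[O:9][CH2:6]1`

The two reactions drawn here belong to one class: read from left to right, each is a hetero-Diels-Alder reaction of a diene with a heterodienophile.

The single change between the two structures lies on C5 of the diene: the methyl member carries a methyl group there, and the trifluoromethyl member carries a trifluoromethyl group. Each diene is a chain of four carbons, C2, C1, C5 and C6, with double bonds C2-C1 and C5-C6 and methylene ends at C2 and C6. The partner in both members is cyclopropanecarbaldehyde, whose aldehyde carbon C7 bears a cyclopropyl ring and a double bond to O9. Two bonds form in each reaction: C2-C7 forms between one diene end and the aldehyde carbon, and C6-O9 forms between the other end and the oxygen. No bond breaks outright. C2-C1 drops to a single bond, C5-C6 drops to a single bond, C7-O9 drops to a single bond, and C1-C5 rises to a double bond. C5 itself forms no new bond; it is an inner carbon of the diene, directly next to C6, the atom that takes up O9. Each product is a six-membered ring of O9, C6, C5, C1, C2 and C7, with one ring oxygen and a carbon-carbon double bond at C1-C5. The varied group remains on C5, and the cyclopropyl ring remains on C7.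

The numbers compared are electronic energies at B3LYP-D3(BJ)/def2-SVP; the energies in both media rest on the geometries optimised in the gas phase; at 1.0 kcal/mol or less a gap counts as too close to call; the two barriers have the same kind of zero: the separated molecules.

The methyl member's barrier stands at 25.4 kcal/mol and the trifluoromethyl member's at 20.8 kcal/mol in the gas phase: the two lie 4.6 kcal/mol apart, and the trifluoromethyl member has the lower barrier.

In a conductor-like polarizable continuum model of acetonitrile the calculation gives 26.3 kcal/mol for the methyl member and 22.0 kcal/mol for the trifluoromethyl member; between the two lies a gap of 4.3 kcal/mol, the trifluoromethyl member being the lower.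

The barriers move by +0.9 kcal/mol for the methyl member and by +1.2 kcal/mol for the trifluoromethyl member between the gas phase and the conductor-like model of acetonitrile; taken as the trifluoromethyl member's barrier less the methyl member's, the gap is -4.6 kcal/mol in the gas phase and -4.3 kcal/mol in the conductor-like model of acetonitrile, a move of 0.3 kcal/mol.

For the 501 pairs counted in this class, which 513 reactions make up, by size, the median move is 0.9 kcal/mol for a barrier and 0.6 kcal/mol for a gap, and eight gaps of ten move by 1.3 kcal/mol or less; of the 350 pairs whose gap is called in the gas phase, the order in the conductor-like model of acetonitrile is the same in 322, the reverse in none and too close to call in 28; the count takes in this pair too.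

For a further pair of this class, the gap in the gas phase carries over to the conductor-like model of acetonitrile as it is, within 1.3 kcal/mol in eight cases of ten; the barriers themselves move somewhat further: 0.9 kcal/mol in the median against 0.6 kcal/mol, less than twice as far; these numbers leave aside how near the continuum model comes to the truth.

This pair's gap moves by 0.3 kcal/mol, within the allowance of 1.3 kcal/mol; the order of the two holds, with the trifluoromethyl member the lower in the gas phase as in the conductor-like model of acetonitrile.

How often such an estimate holds was counted on some computed cases of the class; for further cases it may hold less often.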